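Two bonds have to be made in `C1C[N+:1]([O-:4])=[CH:2]C1.CC/[CH:3]=[N:5]/C>>CC[C@H:3]1[O:4][N:1]2CCC[C@H:2]2[N:5]1C`: C2-N5 and O4-C3. I read the partners one at a time. The left molecule is a ring of five atoms: N1, C2 and three methylene carbons. N1 carries a formal plus charge and O4 a formal minus charge, and C2-N1 is drawn double. The right molecule has a double bond N5-C3, with an ethyl group on C3 and a methyl group on N5. No bond is drawn as breaking. C2-N1 drops to a single bond, and N5-C3 drops to a single bond. The atoms C3, O4, N1, C2 and N5 now make a new ring of five, and it shares C2-N1 with the old ring. The step drawn here, read from left to right, is a 1,3-dipolar cycloaddition of a nitrone to an imine. The transition state is endo: the ethyl group on C3 points to the side of N1.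

That settles the atoms. Now I turn to the climb. How high is the barrier? From which point do I count it? What becomes of the number when one set of structures meets other levels?

I fix the convention now: here the level is ωB97M-V/def2-TZVP//B3LYP-D3(BJ)/def2-SVP in the gas phase, energies are told in electronic energy and a barrier is measured from the separated molecules, save where something else is named. My first number for the saddle point is a 13.5 kcal/mol barrier above the separated molecules, in electronic energy at ωB97M-V/def2-TZVP//B3LYP-D3(BJ)/def2-SVP in the gas phase. The two partners also form a complex, and that gives me a second starting point. The same saddle point then stands at a 20.2 kcal/mol barrier above the complex of the two partners, in electronic energy at ωB97M-V/def2-TZVP//B3LYP-D3(BJ)/def2-SVP in the gas phase. I keep the two counts apart. How far apart do the two zeros lie at the level of the geometry? Counted from the complex of the two partners the barrier in electronic energy at B3LYP-D3(BJ)/def2-SVP in the gas phase is 8.5 kcal/mol higher than counted from the separated molecules. One caution: in a basis of this size each partner borrows the other's basis functions once the two are close, which lowers the complex and the transition state by a few kcal/mol against the separated molecules (basis-set superposition).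

I move on to the second question and leave the structures untouched. Only the method and basis set change from here on. One set of structures, the saddle point and the minima on both sides as optimised at B3LYP-D3(BJ)/def2-SVP, gives a barrier in electronic energy above the separated molecules in the gas phase of 11.0 kcal/mol at B3LYP-D3(BJ)/def2-SVP, 10.4 kcal/mol at M06-2X/6-31G(d), 14.7 kcal/mol at M06-2X/def2-TZVP, 9.7 kcal/mol at PBE0-D3(BJ)/def2-SVP and 13.5 kcal/mol at ωB97M-V/def2-TZVP. I take the shifts one at a time, each against the level of the geometry. Set against B3LYP-D3(BJ)/def2-SVP, M06-2X/6-31G(d)//B3LYP-D3(BJ)/def2-SVP moves the barrier, counted from the separated molecules, by 0.6 kcal/mol: the two values count as about the same; both barriers are in electronic energy in the gas phase. Next, set against B3LYP-D3(BJ)/def2-SVP, M06-2X/def2-TZVP//B3LYP-D3(BJ)/def2-SVP raises the barrier, counted from the separated molecules, by 3.7 kcal/mol; both barriers are in electronic energy in the gas phase. Then, set against B3LYP-D3(BJ)/def2-SVP, PBE0-D3(BJ)/def2-SVP//B3LYP-D3(BJ)/def2-SVP lowers the barrier, counted from the separated molecules, by 1.3 kcal/mol; both barriers are in electronic energy in the gas phase.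

Where does the step lead? I reach the bicyclic product at the far end of the path. The path has a reaction energy that comes to -12.2 kcal/mol between the minima at the two ends of the path, in electronic energy at B3LYP-D3(BJ)/def2-SVP in the gas phase. I also get a reaction energy that comes to -17.7 kcal/mol between the minima at the two ends of the path, in electronic energy at ωB97M-V/def2-TZVP//B3LYP-D3(BJ)/def2-SVP in the gas phase.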